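I start with the drawing: `C[NH:8][CH3:3].[H]/[N:5]=[CH:6]/CN>>C[N:8]=[CH2:3].NC[CH2:6][NH2:5]`. N8 carries a methyl group, H8 and C3. C3 is a methyl carbon too, and H3 sits on it. In the other partner, N5 bears one hydrogen and is double-bonded to C6. C6 carries one hydrogen and a carbon bearing an amino group.

Now I list the changes. C6-H8 forms. N5-H3 forms. N8-H8 breaks. C3-H3 breaks. C3-N8 rises to a double bond. C6-N5 drops to a single bond. H8 moves from N8 to C6. H3 moves from C3 to N5. The reacting atoms form a ring of six atoms at the transition state.

The forecaster saw only these structures. It reasoned that a carbon-hydrogen bond on a methyl group would be a poor hydrogen source for a nitrogen lone pair. It reasoned that a nitrogen-hydrogen bond would be a poor hydrogen source for an imine carbon. The forecaster assumed that strong polarization would help neither transfer. It concluded that with no catalyst nothing would lower the barrier. The forecaster reasoned that N8-H8 would be the weaker bond (probably mistakenly, since C3-H3, next to the amine nitrogen, is about as weak or slightly weaker) and that C6 would be the more electrophilic acceptor. It expected C6-H8 to change before C3-H3. The forecaster judged that the bonds on both sides would be comparable in strength. It expected a central transition state. It also expected one stage.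

I walk the path now, from the reactant end. Energies are given in electronic energy at B3LYP-D3(BJ)/def2-SVP in the gas phase, unless something else is named, and a barrier is counted from the complex of the two partners. By bond order is meant the Wiberg bond order in the IAO basis.

I look at the two forming bonds, C6-H8 and N5-H3. At 24% of the stretch of the path in which the bonds change the electronic energy at B3LYP-D3(BJ)/def2-SVP in the gas phase is 23.3 kcal/mol above the complex of the two partners, with C6-H8 at 1.74 Å (bond order 0.08), N5-H3 at 1.60 Å (0.14), N8-H8 at 1.03 Å (0.84), C3-H3 at 1.11 Å (0.80).

Where does the transition state lie? The transition state lies at 48% of the stretch of the path in which the bonds change. The climb in the calculation comes out as a 40.7 kcal/mol barrier in electronic energy above the complex of the two partners at B3LYP-D3(BJ)/def2-SVP in the gas phase. Right beside it the calculation sets a 50.6 kcal/mol barrier in electronic energy above the complex of the two partners at ωB97M-V/def2-TZVP//B3LYP-D3(BJ)/def2-SVP in the gas phase. On the height of the climb, the blind forecast of 42.0 kcal/mol for the barrier in electronic energy above the complex of the two partners at B3LYP-D3(BJ)/def2-SVP in the gas phase came out 1.3 kcal/mol too high, which counts as a hit. The blind forecast that the transition state would be central holds: judged by how far the bond changes have come, the transition state is central.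

I compare the two bonds to H8 at this saddle point. N8-H8 and C6-H8 are about equally far along at the transition state.

Do the bonds change in a sequence? The blind forecast that C6-H8 would change before C3-H3 along the path is one that the bond orders lean against: they put C3-H3 slightly ahead, though not by enough on every measure for a firm call.

As for the profile, the forecast that the path would run in one stage holds: the path runs in one stage.

Next I look at N8-H8 and C3-H3, the two bonds that break. At 97% of the stretch of the path in which the bonds change the electronic energy at B3LYP-D3(BJ)/def2-SVP in the gas phase is 13.3 kcal/mol above the complex of the two partners, with C6-H8 at 1.09 Å (bond order 0.87), N5-H3 at 1.02 Å (0.90), N8-H8 at 1.75 Å (0.07), C3-H3 at 2.00 Å (0.03).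

The point at 97% of that stretch is not the path's end: its energy stands 13.2 kcal/mol above the minimum at the product end of the path. The step shows a reaction energy in electronic energy between the minima at the two ends of the path at B3LYP-D3(BJ)/def2-SVP in the gas phase that comes to 0.1 kcal/mol.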